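Which bonds have to be made and broken in this step: `CCC[C@:4]1(c2ccccc2)[CH2:5][C:2](=O)[O:9]1>>CCC[C:4](c1ccccc1)=[CH2:5].O=[C:2]=[O:9]`? As drawn, from left to right, this step is a loss of carbon dioxide from a beta-lactone ([2+2] cycloreversion to an alkene).

Good question; let us read it off the drawing. C5-C2 breaks, and C4-O9 breaks. The product side joins no pair of atoms that the reactant keeps apart. C4-C5, a single bond in the reactant, rises to a double bond, and O9-C2, also a single bond there, rises to a double bond.

Now the molecules. On the left stands one molecule, `CCC[C@:4]1(c2ccccc2)[CH2:5][C:2](=O)[O:9]1`, a four-membered ring of three carbons and one oxygen. On the right stand two molecules: the alkene `[CH2:5]=[C:4](CCC)c1ccccc1` and carbon dioxide, `O=[C:2]=[O:9]`. Carbon dioxide consists of C2, O9 and the carbonyl oxygen that C2 carries in the reactant. The alkene contains C4 and C5. In the reactant, C4 bears a phenyl ring and a propyl chain beside its bonds to O9 and C5, and it is a stereocentre, drawn with a defined configuration. In the alkene, C4 is no stereocentre. C5 bears two hydrogens and is the methylene end of the alkene.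

The energies are electronic, in the gas phase; reaction energies are differences between the separate, relaxed molecules of the two sides; the two levels differ in how the energy is computed, not in the structures: the geometries are those of B3LYP-D3(BJ)/def2-SVP. The reaction energy of this step is -8.5 kcal/mol at M06-2X/def2-TZVP, -6.4 kcal/mol at ωB97M-V/def2-TZVP; the shift is +2.1 kcal/mol. For this class (172 counted steps), the same change of level shifts the reaction energy by +1.9 kcal/mol in the median, by +1.2 kcal/mol to +2.3 kcal/mol in eight of ten; among those counted, this step lies inside that span. On a further step of the class, the reaction energy at ωB97M-V/def2-TZVP is estimated as the one at M06-2X/def2-TZVP plus 1.9 kcal/mol; 0.7 kcal/mol is the margin, that span's farthest reach from its median; it is the shift's spread that the margin measures: how near either level comes to the true value is another matter. For this step the rule yields -8.5 kcal/mol plus 1.9 kcal/mol, that is -6.6 kcal/mol; the calculation at ωB97M-V/def2-TZVP has -6.4 kcal/mol; the difference, 0.2 kcal/mol, is inside the margin.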